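Two bonds carry the step in `c1cc([C:9]([S:6][CH2:3][CH:1]=[CH2:8])=[CH2:4])ccn1`. C4-C8 forms between the two methylene ends, and S6-C3 breaks between sulfur and the allyl carbon. The product is `c1cc([C:9](=[S:6])[CH2:4][CH2:8][CH:1]=[CH2:3])ccn1`.

What happens to the bonds in between? As drawn, C9-S6 rises to a double bond and C3-C1 rises to a double bond, while C4-C9 drops to a single bond and C1-C8 drops to a single bond. The pyridine ring stays on C9 throughout and changes no bond of its own.

What shape does the saddle point take? The reacting atoms C4, C9, S6, C3, C1 and C8 form a ring of six atoms, and the calculation finds it as a boat.

How high is the barrier, and does that question have a single answer? A convention comes ahead of any number: energies are given in electronic energy at ωB97M-V/def2-TZVP//B3LYP-D3(BJ)/def2-SVP in the gas phase, unless something else is named, and a barrier is counted from the reactant at its lowest located minimum. Under that convention the optimised saddle point stands at a 32.3 kcal/mol barrier in electronic energy above the reactant at its lowest located minimum at ωB97M-V/def2-TZVP//B3LYP-D3(BJ)/def2-SVP in the gas phase.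

What does the kind of energy do to this number? Zero-point energy is the vibrational energy that a molecule keeps even in its ground vibrational state. With it included, the calculation gives a 31.9 kcal/mol barrier in electronic energy with zero-point energy above the reactant at its lowest located minimum at ωB97M-V/def2-TZVP//B3LYP-D3(BJ)/def2-SVP in the gas phase. The thermal terms then lead to a 31.4 kcal/mol barrier in enthalpy above the reactant at its lowest located minimum at ωB97M-V/def2-TZVP//B3LYP-D3(BJ)/def2-SVP in the gas phase.

And the free energy? The harmonic treatment yields a 32.7 kcal/mol barrier in free energy (harmonic, 1 atm) above the reactant at its lowest located minimum at ωB97M-V/def2-TZVP//B3LYP-D3(BJ)/def2-SVP in the gas phase. At the geometry's own level, going from electronic energy to free energy (harmonic, 1 atm) at B3LYP-D3(BJ)/def2-SVP in the gas phase moves the barrier, counted from the reactant at its lowest located minimum, by 0.4 kcal/mol, which counts as about the same.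

Does the treatment of the low modes matter here? With them handled after Grimme, the computed value is a 32.6 kcal/mol barrier in free energy (low modes after Grimme, 1 atm) above the reactant at its lowest located minimum at ωB97M-V/def2-TZVP//B3LYP-D3(BJ)/def2-SVP in the gas phase.

Does the standard state matter? One molecule goes in and one comes out, and the harmonic result for the other standard state is a 32.7 kcal/mol barrier in free energy (harmonic, 1 M) above the reactant at its lowest located minimum at ωB97M-V/def2-TZVP//B3LYP-D3(BJ)/def2-SVP in the gas phase.

What do other levels make of the same geometries? Side by side, the barrier in electronic energy above the reactant at its lowest located minimum in the gas phase, always with the saddle point and the minima on both sides as optimised at B3LYP-D3(BJ)/def2-SVP, comes to 24.3 kcal/mol at B3LYP-D3(BJ)/def2-SVP, 23.6 kcal/mol at B3LYP-D3(BJ)/6-31G(d), 26.3 kcal/mol at PBE0-D3(BJ)/def2-SVP, 27.4 kcal/mol at PBE0-D3(BJ)/def2-TZVP and 32.3 kcal/mol at ωB97M-V/def2-TZVP.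

How do these stand against the level of the geometry? For the other small basis, set against B3LYP-D3(BJ)/def2-SVP, B3LYP-D3(BJ)/6-31G(d)//B3LYP-D3(BJ)/def2-SVP moves the barrier, counted from the reactant at its lowest located minimum, by 0.7 kcal/mol, which counts as about the same, both in electronic energy in the gas phase. For the second functional, set against B3LYP-D3(BJ)/def2-SVP, PBE0-D3(BJ)/def2-SVP//B3LYP-D3(BJ)/def2-SVP raises the barrier, counted from the reactant at its lowest located minimum, by 2.0 kcal/mol, both in electronic energy in the gas phase. With that functional's other basis, set against B3LYP-D3(BJ)/def2-SVP, PBE0-D3(BJ)/def2-TZVP//B3LYP-D3(BJ)/def2-SVP raises the barrier, counted from the reactant at its lowest located minimum, by 3.1 kcal/mol, both in electronic energy in the gas phase.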